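I take the step as drawn: `C[N+:7](=[CH2:10])[CH-:3]/[C:8](C)=[C:1](/CC#N)[CH3:2]>>C[N:7]([CH3:10])/[CH:3]=[C:8](/C)[C:1](CC#N)=[CH2:2]` On the left, N7 bears a methyl group and a double bond to C10, the methylene end, and N7 carries the formal plus charge. C3 is the next atom along from N7 and carries the formal minus charge. C3 is bonded to C8. C8 bears a methyl group and a double bond to C1. C1 bears two carbon groups: a methylene link to a cyano group, and C2, a methyl group with H2 on it.

Now the right side. C10 is a methyl group on N7, with H2 on it. C2 is a methylene end on C1. The formal charges are gone: N7 and C3 are neutral as drawn.

I count along the chain from C2: C1, C8, C3, N7, C10. With C2 that makes six atoms. On the left H2 stands on the atom at one end of that chain. On the right it stands on the atom at the other end.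

I commit to the bond changes. H2-C10 forms. H2-C2 breaks. C2-C1 rises to a double bond. C8-C3 rises to a double bond. C1-C8 drops to a single bond. N7-C10 drops to a single bond. The cyano group, its methylene link, the methyl group on C8 and the methyl group on N7 are drawn alike on both sides.

The step drawn here, read from left to right, is a [1,6] shift of hydrogen from a methyl group, cis to the dipole on the far carbon of the vinyl group, to the methylene end of a vinyl azomethine ylide, giving an N-methyl-1-aminodiene.

That settles the drawing. Next come the numbers, and I fix their terms. Unless something else is named, barriers are counted from the minimum at the reactant end of the path and given in electronic energy, in the gas phase, at B3LYP-D3(BJ)/def2-SVP. By bond order is meant the Wiberg bond order in the IAO basis, by charge the IAO charge.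

I look at H2 and its two partners, C2 and C10. 1% of the way along the stretch of the path in which the bonds change, the electronic energy at B3LYP-D3(BJ)/def2-SVP in the gas phase lies 0.8 kcal/mol above the minimum at the reactant end of the path; H2-C10 measures 1.95 Å (bond order 0.10), H2-C2 measures 1.13 Å (0.84).

Where does the transition state lie? The transition state lies at 42% of the stretch of the path in which the bonds change.

How high is the transition state? The climb comes out as a 2.9 kcal/mol barrier above the minimum at the reactant end of the path, in electronic energy at B3LYP-D3(BJ)/def2-SVP in the gas phase. Beside it stands a 5.7 kcal/mol barrier above the minimum at the reactant end of the path, in electronic energy at ωB97M-V/def2-TZVP//B3LYP-D3(BJ)/def2-SVP in the gas phase.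

How far have the bonds come at the transition state? Judged by how far the bond changes have come at the transition state, 33% on average (under 40% early, over 60% late), the transition state is early; the per cent of the stretch says where it lies on the way, which is another measure. Along the path the bonds change in one stage.

I look at H2-C10 and H2-C2 once more. 95% of the way along the stretch of the path in which the bonds change, the electronic energy at B3LYP-D3(BJ)/def2-SVP in the gas phase lies 16.3 kcal/mol below the minimum at the reactant end of the path; H2-C10 measures 1.11 Å (bond order 0.88), H2-C2 measures 1.93 Å (0.06). At 95% of that stretch the path is not yet at its end: the energy there lies 6.3 kcal/mol above the minimum at the product end of the path. The step as a whole carries a -22.6 kcal/mol reaction energy between the minima at the two ends of the path, in electronic energy at B3LYP-D3(BJ)/def2-SVP in the gas phase.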